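Which bonds have to be made and broken in `[BH3-:3][NH3+:6].Fc1c(F)c(F)c([C:1](C2CC2)=[O:5])c(F)c1F>>[BH2:3][NH2:6].Fc1c(F)c(F)c([C@H:1](C2CC2)[OH:5])c(F)c1F`? H3-C1 forms and H6-O5 forms, while B3-H3 breaks and H6-N6 breaks. C1-O5 drops to a single bond.

Where do the two transferred hydrogens start? H3 is bonded to B3, which carries three hydrogens in all and a formal negative charge. H6 is bonded to N6, which also carries three hydrogens and bears a formal positive charge. B3 and N6 are joined to each other, so both hydrogens start on neighbouring atoms of ammonia borane.

Where do they arrive? C1 and O5 make up the carbonyl group of the ketone. C1 also carries the cyclopropyl group and the pentafluorophenyl group. That aryl ring has six carbons: five bear fluorine, and the sixth is bonded to C1. H3 arrives at C1, the carbon of the carbonyl group, and H6 arrives at O5, its oxygen.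

What do the products look like as drawn? With H3 and H6 gone, B3 and N6 keep two hydrogens each, and the formal charges of the starting molecule are absent from the drawing. B3 and N6 remain joined. C1 now bears the former H3, O5 and the two rings, four different groups, and the drawing fixes one configuration at this stereocentre. O5 bears the former H6, and the ketone has become a secondary alcohol.

What stays untouched? The fluorine atoms and both rings are carried through the step as drawn, and none of their bonds stands among those that change.

How high is the barrier of this step?

Energies are electronic, at B3LYP-D3(BJ)/def2-SVP; the barrier is counted from the complex of the two partners; each number in a solvent rests on single points at the gas-phase geometries and is set against the gas phase; 0.5 kcal/mol or less counts as about the same. For this transfer of two hydrogens, the calculation gives a barrier of 15.6 kcal/mol in the gas phase.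

For acetonitrile, the conductor-like model raises the barrier by 2.4 kcal/mol; SMD raises it by 4.0 kcal/mol. For toluene, the conductor-like model raises the barrier by 1.3 kcal/mol; SMD raises it by 1.8 kcal/mol. In the conductor-like model the barrier comes out 1.1 kcal/mol higher in acetonitrile than in toluene.

The charges are IAO charges. The named atoms are, as drawn, B3 and N6 of ammonia borane, C1 and O5 of the ketone, and the hydrogens H3 and H6; at them H3-C1 and H6-O5 form, B3-H3 and H6-N6 break, and C1-O5 drops to a single bond. The named atoms bear 0.12 e less charge, whatever its sign, at the transition state than at the reactant end of the path. In every 100 steps computed alike whose named atoms bear over 0.10 e less charge, signs aside, at the transition state, acetonitrile in the conductor-like model lowers the barrier in 31, raises it in 34 and leaves it about the same in 35: this step belongs to the 34 with the higher barrier; in SMD acetonitrile raises this step's barrier.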